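Start with the groups around the reacting atoms, as drawn: `CC[C:2]#[N+:6][N-:8]C.C[N:7]=[CH2:4]>>CC[C:2]1=[N:6][N:8](C)[CH2:4][N:7]1C`. As drawn, from left to right, this step is a 1,3-dipolar cycloaddition of a nitrile imine to an imine. On the left, an ethyl group sits on C2 of `CC[C:2]#[N+:6][N-:8]C` and a methyl group on N8 at the far end of the chain, with C2 triply bonded to N6; N6 carries the formal plus charge and N8 the formal minus charge. The partner `[CH2:4]=[N:7]C` is a small imine, with a methyl group on N7 and C4 a methylene end, double-bonded to N7. On the right stands one neutral molecule, `CC[C:2]1=[N:6][N:8](C)[CH2:4][N:7]1C`, a five-membered ring of two carbons and three nitrogens. Two bonds are new: C2-N7 and N8-C4. No atom leaves either partner. C2-N6, triple on the left, is double on the right, and N7-C4 drops to a single bond. Each reaction energy is taken between the separate, relaxed molecules of the two sides; both levels are run on one set of geometries, from B3LYP-D3(BJ)/def2-SVP; all energies are electronic energies in the gas phase. For this step the calculation gives a reaction energy of -65.4 kcal/mol at M06-2X/def2-TZVP and of -68.1 kcal/mol at ωB97M-V/def2-TZVP: the reaction energy shifts by -2.7 kcal/mol. Among the 49 steps counted for this class, the shift has a median of -2.6 kcal/mol, eight of ten from -3.2 kcal/mol to -1.9 kcal/mol; among those counted, this step lies inside that span. As to a further step of the class, take 2.6 kcal/mol off the value at M06-2X/def2-TZVP, and the result estimates its reaction energy at ωB97M-V/def2-TZVP, usually to within 0.7 kcal/mol, as far as that span reaches from the median; what the margin covers is the shift's spread among the counted steps, not the error of either level. Applied to this step, the rule turns -65.4 kcal/mol into -68.0 kcal/mol (less 2.6 kcal/mol); the value computed at ωB97M-V/def2-TZVP is -68.1 kcal/mol; the difference, 0.1 kcal/mol, is inside the margin.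

How often such an estimate holds was counted on some computed cases of the class; for further cases it may hold less often.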